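Start at the reactant end of the path, where the two partners are still drawn as separate molecules and no bond has begun to change: `COC(=O)[CH:9]=[N+:5]=[N-:7].FC(F)(F)[C:6]#[CH:1]>>COC(=O)[C@H:9]1[N:5]=[N:7][C:6](C(F)(F)F)=[CH:1]1`. On the left stand a diazo ester and an alkyne, on the right a single cyclic product. The step drawn here, read from left to right, is a 1,3-dipolar cycloaddition of a diazo compound to an alkyne.

Left partner, atom by atom. C9 is the diazo carbon: it carries one hydrogen and the methyl ester group, with the ester's carbonyl carbon bonded straight to it. C9 is double-bonded to N5, and N5 is double-bonded to N7, where the chain ends. N5 bears the formal plus charge and N7 the formal minus charge, so the molecule as a whole is neutral. Right partner: C6 and C1 are joined by a triple bond. C1 is the open end of the alkyne and carries one hydrogen. C6 carries the trifluoromethyl group, with the three fluorines on the carbon next to it.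

Now the bonds. Two new bonds form, one at each end of the three-atom diazo chain: C9-C1 forms between the diazo carbon and the hydrogen-bearing alkyne carbon, and N7-C6 forms between the end nitrogen and the carbon with the trifluoromethyl group. Note for rereading: in the product C1 stands between C9 and C6, so the ester and the trifluoromethyl group sit on ring carbons that share a neighbour. C9-N5 drops to a single bond. C1-C6 goes from the triple bond drawn on the left to the double bond drawn on the right. Between N5 and N7 the drawing shows a double bond on both sides of the arrow. The formal charges are gone in the product, and every atom pair joined on the left is still joined on the right.

C9 ends up with four different neighbours, namely hydrogen, the ester carbon, N5 and C1, and it is drawn with a defined configuration. The product's ring runs C9, N5, N7, C6, C1 and back to C9. C1 keeps its hydrogen, and C6 keeps the trifluoromethyl group. At the saddle point the reacting atoms C9, N5, N7, C6 and C1 form a ring of five atoms. How far have C9-C1 and N7-C6 come at that point?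

Counted from the complex of the two partners, the energies are electronic, at B3LYP-D3(BJ)/def2-SVP in the gas phase; how far a bond has come is measured by the share made of its change in Wiberg bond order from end to end of the path. The barrier comes to 19.0 kcal/mol, the reaction energy to -41.7 kcal/mol. The saddle point has C9-C1 at 2.19 Å (bond order 0.33) and N7-C6 at 2.30 Å (bond order 0.25). 27%: so far, on the mean, the two forming bonds have come at the saddle point; over 233 steps of the class, computed alike, the median is 27%, and the middle eight tenths run from 23% to 30%: this step lies inside that span. These steps split at their median reaction energy, -44.0 kcal/mol: the more downhill half has its saddle points at a median of 25%, the other half at 28%: in this class the bonds have come less far at the saddle points of the more downhill steps; this step is of the less downhill half. Three classes, computed alike and ordered by their median reaction energies, each with that median and, behind it, the median of how far the bonds have come at its saddle points: this step's own class, 233 steps: -44.0 kcal/mol, 27%; 43 steps of the kind a retro-Diels-Alder loss of an alkene from a bicyclooctadiene to an arene: -10.3 kcal/mol, 50%; 143 steps of the kind a [2+2] cycloreversion of a beta-lactone to a ketene and a carbonyl compound: +25.4 kcal/mol, 62%. A next step of this step's class has 4 points to allow for around the class's median: eight of ten or more of its steps keep within that; less far the more downhill that next step is.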